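`CC(C)(C)C1([S@@H+:3][SiH2-:8])CC1>>CC(C)(C)C1([S:3][SiH3:8])CC1`

`c1ccc(C2([S@H+:3][SiH2-:8])CC2)cc1>>c1ccc(C2([S:3][SiH3:8])CC2)cc1`

The two reactions drawn here belong to one class: read from left to right, each is a shift of a hydrogen from sulfur to silicon in the Lewis adduct of a silylene with a single thiol molecule, the second half of the insertion into the S-H bond, computed in the gas phase.

The tert-butyl member and the phenyl member share one reacting unit. A three-membered carbon ring has one carbon that bears sulfur S3, and S3 is bonded to that ring carbon, to silicon Si8 and to hydrogen H3. As drawn, S3 carries a positive formal charge and Si8, which holds two other hydrogens, carries a negative one, and each reactant is neutral overall. In both reactions Si8-H3 forms and S3-H3 breaks, in the same step. The one group that differs stands on the ring carbon bonded to S3. In the tert-butyl member it is a tert-butyl group, whose central carbon carries three methyl groups; in the phenyl member it is a phenyl group, attached through one carbon of its six-membered ring. The ring carbon that bears this group neither gains nor loses a bond in the drawing, and the changed group sits on that atom, next to the reacting atom S3. Each product has no formal charges: S3 keeps its bonds to the ring carbon and to Si8, and Si8 now holds three hydrogens.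

At 1.0 kcal/mol or less a gap counts as too close to call; the zero of both barriers is the reactant at its lowest located minimum; the geometries come from the gas phase for both media; every barrier below is an electronic energy at B3LYP-D3(BJ)/def2-SVP.

The barriers in the gas phase are 17.5 kcal/mol for the tert-butyl member and 15.4 kcal/mol for the phenyl member: the two lie 2.1 kcal/mol apart, and the phenyl member has the lower barrier.

In a conductor-like polarizable continuum model of acetonitrile the calculation gives 21.0 kcal/mol for the tert-butyl member and 19.4 kcal/mol for the phenyl member; between the two lies a gap of 1.6 kcal/mol, the phenyl member being the lower.

The change from the gas phase to the conductor-like model of acetonitrile moves the tert-butyl member's barrier by +3.5 kcal/mol and the phenyl member's by +4.0 kcal/mol; the gap between the two, counted as the phenyl member's barrier less the tert-butyl member's, changes from -2.1 kcal/mol to -1.6 kcal/mol, by 0.5 kcal/mol.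

Across 123 counted pairs of 117 reactions in this class, by size, the median move is 4.0 kcal/mol for a barrier and 0.5 kcal/mol for a gap, and eight gaps of ten move by 0.9 kcal/mol or less; of the 50 pairs with a called gap in the gas phase the order is the same in the conductor-like model of acetonitrile for 31, the other way round for none and too close to call for 19; the class's count takes in this pair too.

Should a further pair of this class come up, the gap in the conductor-like model of acetonitrile is estimated as the gap in the gas phase, plus or minus 0.9 kcal/mol in eight cases of ten; a single barrier is another matter: its median move, 4.0 kcal/mol, is at least twice the gap's, 0.5 kcal/mol; these numbers leave aside how near the continuum model comes to the truth.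

The gap of this pair moves by 0.5 kcal/mol, which lies within the 0.9 kcal/mol that covers eight cases of ten; and the order stands: the lower barrier is the phenyl member's in the gas phase and in the conductor-like model of acetonitrile.

How often such an estimate holds was counted on some computed cases of the class; for further cases it may hold less often.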